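Let us start with what we have drawn. The azide `CC(C)[N:4]=[N+:1]=[N-:8]` carries an isopropyl group on N4; N1 sits in the middle of the chain and N8 is the free end. The alkene `[CH2:2]=[C:7](C)C` has two methyl groups on C7, while C2 is a plain methylene end. With labels, the step is `CC(C)[N:4]=[N+:1]=[N-:8].C[C:7](C)=[CH2:2]>>CC(C)[N:4]1[N:1]=[N:8][CH2:2][C:7]1(C)C`.

In the product, N4 is joined to C7 and N8 to C2, so the new bonds are N4-C7 and N8-C2. The carbon that already holds two methyl groups ends up next to the nitrogen that holds the isopropyl group. C7-C2 drops to a single bond, and so does N4-N1. The product as drawn is a ring of five members with one nitrogen-nitrogen double bond left in it. At the saddle point the reacting atoms form a ring of five atoms as well.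

Now we want an energy, and we need a convention for it: unless something else is named, an energy here is an electronic energy at B3LYP-D3(BJ)/def2-SVP in the gas phase, and a barrier is counted from the separated molecules. The saddle point and the minima on both sides were optimised at that level, and every other level we bring in is a single point on those geometries.

What is open, then? How high is the barrier at the level of the geometries? What does each of the three other levels do to that number, and by how much?

We take the shifts before the barriers themselves, one level after another. For the level that shares its functional name with the geometries, going from B3LYP-D3(BJ)/def2-SVP to B3LYP/6-31G(d)//B3LYP-D3(BJ)/def2-SVP, in electronic energy in the gas phase, raises the barrier, counted from the separated molecules, by 6.8 kcal/mol (this shift includes the effect of dropping the dispersion correction). Next in our order, going from B3LYP-D3(BJ)/def2-SVP to M06-2X/def2-TZVP//B3LYP-D3(BJ)/def2-SVP, in electronic energy in the gas phase, raises the barrier, counted from the separated molecules, by 9.1 kcal/mol. For the third one, going from B3LYP-D3(BJ)/def2-SVP to ωB97X-D/def2-SVP//B3LYP-D3(BJ)/def2-SVP, in electronic energy in the gas phase, raises the barrier, counted from the separated molecules, by 3.8 kcal/mol.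

Now we can write the barriers on the board in that same order: on the geometries optimised at B3LYP-D3(BJ)/def2-SVP, the saddle point's and those of the minima on both sides, the barrier in electronic energy above the separated molecules in the gas phase comes to 14.6 kcal/mol at B3LYP-D3(BJ)/def2-SVP, 21.5 kcal/mol at B3LYP/6-31G(d), 23.8 kcal/mol at M06-2X/def2-TZVP and 18.4 kcal/mol at ωB97X-D/def2-SVP.

That leaves the other side of the step, from the two separate molecules to the ring. How does the reaction energy come out at these four levels? For the geometries' own level the computation yields a reaction energy of -26.3 kcal/mol in electronic energy between the separate, relaxed molecules of the two sides at B3LYP-D3(BJ)/def2-SVP in the gas phase. The first single point has a reaction energy of -19.3 kcal/mol in electronic energy between the separate, relaxed molecules of the two sides at B3LYP/6-31G(d)//B3LYP-D3(BJ)/def2-SVP in the gas phase. After it we write a reaction energy of -25.7 kcal/mol in electronic energy between the separate, relaxed molecules of the two sides at M06-2X/def2-TZVP//B3LYP-D3(BJ)/def2-SVP in the gas phase. The final entry on our board is a reaction energy of -33.9 kcal/mol in electronic energy between the separate, relaxed molecules of the two sides at ωB97X-D/def2-SVP//B3LYP-D3(BJ)/def2-SVP in the gas phase.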